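Bonds to be made and broken, by label, in `FC(F)(F)[C:8]1=[C:9](C(F)(F)F)[C@:5]2(c3ccc(Br)cc3)O[C@H:2]1[CH:6]=[CH:1]2>>FC(F)(F)[c:8]1[c:9](C(F)(F)F)[c:5](-c2ccc(Br)cc2)o[cH:2]1.[CH:1]#[CH:6]`: C5-C1 and C2-C6 are the two that break, and the other changes are changes of bond order. As drawn, from left to right, this step is a retro-Diels-Alder loss of an alkyne from a 7-oxanorbornadiene to a furan.

Start with the reactant, a bicycle with bridgeheads C5 and C2. Three bridges run between those two atoms: one oxygen atom, the two-carbon link C9-C8, double as drawn, and the two-carbon link C6-C1, also double as drawn. C5 carries the para-bromophenyl group and is bonded to the bridging oxygen, C9 and C1. C2 carries a hydrogen and is bonded to the bridging oxygen, C8 and C6. C8 and C9 each carry a trifluoromethyl group, and C6 and C1 each carry one hydrogen. The carbons C5, C9, C8, C2, C6 and C1 make a six-membered ring as drawn, and the oxygen spans it from C5 to C2, which gives two five-membered rings that share that oxygen.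

The two bonds that break differ as drawn: C5-C1 ends at the bridgehead with the aryl ring, and C2-C6 ends at the bridgehead with the hydrogen. Both breaks free C6 and C1 from the bicycle as acetylene, `C#C`, with a triple bond between those two carbons. In the remaining ring, C5-C9 rises to a double bond, C8-C2 rises to a double bond, and C9-C8 drops to a single bond. What stays behind is `FC(F)(F)[c:8]1[cH:2]o[c:5](-c2ccc(Br)cc2)[c:9]1C(F)(F)F`, with the bridging oxygen now a ring member between C5 and C2 of a furan.

The geometries come from B3LYP-D3(BJ)/def2-SVP; the barriers, electronic energies in the gas phase, count from the reactant at its lowest located minimum. Between B3LYP-D3(BJ)/def2-SVP and ωB97M-V/def2-TZVP this step's barrier moves by +5.8 kcal/mol: from 33.9 kcal/mol to 39.7 kcal/mol. Its class, 153 steps computed alike, has a median of +5.4 kcal/mol for that change, with eight of ten from +3.9 kcal/mol to +7.1 kcal/mol: this step lies inside that span. In eight of ten or more of these steps the class's median, added to the barrier at B3LYP-D3(BJ)/def2-SVP, gave the barrier at ωB97M-V/def2-TZVP to within 1.7 kcal/mol: on a next step of the class computed alike allow for that much. Tried on this step: 39.3 kcal/mol expected, 39.7 kcal/mol found at ωB97M-V/def2-TZVP: off by 0.4 kcal/mol, inside the allowance.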